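The drawing comes first: `F[C:3]1=[CH:2][CH2:12][CH2:7][CH:8]=[CH:10]1.[CH2:1]=[CH2:9]>>F[c:3]1[cH:2][cH:12][cH:7][cH:8][cH:10]1.[CH3:1][CH3:9]`. What can be trusted in it? In the six-membered ring of `F[C:3]1=[CH:2][CH2:12][CH2:7][CH:8]=[CH:10]1`, the neighbours C12 and C7 carry H12 and H7, and no group but hydrogen sits on either carbon. The fluorine stands on C3, two bonds from C12 and three from C7. The alkene `[CH2:1]=[CH2:9]` has only hydrogens on C1 and C9. Reading the drawing, H12-C12 and C7-H7 break, while H12-C1 and H7-C9 form. As drawn, from left to right, this step is a transfer of two hydrogens from a dihydroarene to an alkene, drawn as one step.

Three questions stay open. How high is the saddle point? When somebody quotes "the barrier", which kind of energy is meant? From where is it counted?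

A sceptic fixes the convention before accepting any figure. Energies are given in electronic energy at ωB97M-V/def2-TZVP//B3LYP-D3(BJ)/def2-SVP in the gas phase, unless something else is named, and a barrier is counted from the separated molecules. On that footing, the step has a barrier in electronic energy above the separated molecules at ωB97M-V/def2-TZVP//B3LYP-D3(BJ)/def2-SVP in the gas phase that comes to 34.3 kcal/mol.

Is a bare electronic energy all that has to be known? The vibrations of the molecules have yet to enter. With the zero-point term included, the step shows a barrier in electronic energy with zero-point energy above the separated molecules at ωB97M-V/def2-TZVP//B3LYP-D3(BJ)/def2-SVP in the gas phase that comes to 32.0 kcal/mol.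

Enthalpy is the next term to pin down. The enthalpy of activation is the difference in enthalpy between the saddle point and the starting point of the count. For this step the calculation arrives at a barrier in enthalpy above the separated molecules at ωB97M-V/def2-TZVP//B3LYP-D3(BJ)/def2-SVP in the gas phase that comes to 31.0 kcal/mol.

Free energy brings conventions of its own, and each one needs checking. The harmonic treatment yields a barrier in free energy (harmonic, 1 atm) above the separated molecules at ωB97M-V/def2-TZVP//B3LYP-D3(BJ)/def2-SVP in the gas phase that comes to 42.9 kcal/mol. What happens once the low modes are handled differently? The treatment after Grimme yields a barrier in free energy (low modes after Grimme, 1 atm) above the separated molecules at ωB97M-V/def2-TZVP//B3LYP-D3(BJ)/def2-SVP in the gas phase that comes to 43.1 kcal/mol. And what of the standard state? Moved to the other standard state, the harmonic count shows a barrier in free energy (harmonic, 1 M) above the separated molecules at ωB97M-V/def2-TZVP//B3LYP-D3(BJ)/def2-SVP in the gas phase that comes to 41.0 kcal/mol. The Grimme count on that standard state shows a barrier in free energy (low modes after Grimme, 1 M) above the separated molecules at ωB97M-V/def2-TZVP//B3LYP-D3(BJ)/def2-SVP in the gas phase that comes to 41.2 kcal/mol.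

One assumption remains unexamined: the zero itself. Two molecules can be taken as apart, or as the complex that they form. Taken from that complex, the step has a barrier in electronic energy above the complex of the two partners at ωB97M-V/def2-TZVP//B3LYP-D3(BJ)/def2-SVP in the gas phase that comes to 36.8 kcal/mol. Counted from the complex of the two partners the barrier in electronic energy at B3LYP-D3(BJ)/def2-SVP in the gas phase is 3.5 kcal/mol higher than counted from the separated molecules. One caution: in a basis of this size each partner borrows the other's basis functions once the two are close, which lowers the complex and the transition state by a few kcal/mol against the separated molecules (basis-set superposition).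

Where does the step lead? It ends in `Fc1ccccc1` and `CC`. The path has a reaction energy in electronic energy between the minima at the two ends of the path at B3LYP-D3(BJ)/def2-SVP in the gas phase that comes to -44.0 kcal/mol. The path also has a reaction energy in electronic energy between the minima at the two ends of the path at ωB97M-V/def2-TZVP//B3LYP-D3(BJ)/def2-SVP in the gas phase that comes to -40.5 kcal/mol.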